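Start with the drawing, the way you would look at any new reaction on a whiteboard: `[CH:5]#[N+:4][CH2-:6].CC(C)(C)[C:2]#[CH:8]>>CC(C)(C)[C:2]1=[CH:8][CH2:6][N:4]=[CH:5]1`. The small partner `[CH:5]#[N+:4][CH2-:6]` is a chain of three heavy atoms, C5, N4 and C6. The alkyne `CC(C)(C)[C:2]#[CH:8]` has a tert-butyl group on C2 and a plain hydrogen on C8. The new bonds are C5-C2 and C6-C8. The product `CC(C)(C)C1=CCN=C1` is a five-membered ring.

The second reaction uses the same chain with a different alkyne, `[CH:8]#[C:2]c1ccc([N+](=O)[O-])cc1`. The one change is the group on C2, where a 4-nitrophenyl group replaces the tert-butyl group. That group therefore sits directly on an atom that forms a new bond.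

The forecaster reasoned that electrons would flow from the filled orbital of the chain into the empty orbital of the alkyne. A 4-nitrophenyl group should pull electron density out of the triple bond and bring that empty orbital down. It should also offer conjugation to the new bond at C2. A tert-butyl group would do neither, and it would stand in the way of C5 as it came in. The forecaster expected the nitroaryl alkyne to have the clearly lower barrier, by a clear gap.

Now for the energies: here the level is ωB97M-V/def2-TZVP//B3LYP-D3(BJ)/def2-SVP in the gas phase, energies are told in electronic energy and a barrier is measured from the separated molecules, save where something else is named. On the direction of the effect, the blind forecast that the 4-nitrophenyl member would have the lower barrier holds: the barrier in electronic energy above the separated molecules at ωB97M-V/def2-TZVP//B3LYP-D3(BJ)/def2-SVP in the gas phase for the tert-butyl member, 9.4 kcal/mol, is higher than that for the 4-nitrophenyl member, 7.6 kcal/mol. The blind forecast of 5.0 kcal/mol for the gap by which the 4-nitrophenyl member would lie below the other, both barriers taken in electronic energy above the separated molecules at ωB97M-V/def2-TZVP//B3LYP-D3(BJ)/def2-SVP in the gas phase, came out 3.2 kcal/mol too large. Going from tert-butyl to 4-nitrophenyl on C2, the calculation finds that the barrier in electronic energy above the separated molecules at ωB97M-V/def2-TZVP//B3LYP-D3(BJ)/def2-SVP in the gas phase of the 4-nitrophenyl member lies 1.8 kcal/mol below that of the tert-butyl member.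

What do the two transition states look like? The bond to ask about next is the one that ends on the carbon carrying the changed group. In the computed structures, C5-C2 at the transition state of the 4-nitrophenyl member, 2.57 Å, is longer than that bond at the transition state of the tert-butyl member, 2.52 Å. At the terminal carbon C8, C6-C8 at the transition state of the 4-nitrophenyl member, 2.35 Å, is shorter than that bond at the transition state of the tert-butyl member, 2.41 Å. Within the tert-butyl member, C5-C2 at the transition state of the tert-butyl member, 2.52 Å, is longer than C6-C8, 2.41 Å. Within the 4-nitrophenyl member, C6-C8 at the transition state of the 4-nitrophenyl member, 2.35 Å, is shorter than C5-C2, 2.57 Å.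

Bond orders come in next: by bond order is meant the Wiberg bond order in the IAO basis, at B3LYP-D3(BJ)/def2-SVP. The mean share of their change in bond order that the two forming bonds have made at the transition state of the tert-butyl member, 20%, and that at the transition state of the 4-nitrophenyl member, 19%, are about the same. The transition state is early in both members.

How evenly do the two new bonds form? The synchronicity at the transition state of the 4-nitrophenyl member, 0.76, is smaller than that at the transition state of the tert-butyl member, 0.92.

Once the ring has closed, the reaction energy in electronic energy between the separate, relaxed molecules of the two sides at ωB97M-V/def2-TZVP//B3LYP-D3(BJ)/def2-SVP in the gas phase for the tert-butyl member, -94.7 kcal/mol, and that for the 4-nitrophenyl member, -95.3 kcal/mol, are about the same.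

A final pair of barriers comes from the level used for the geometries: the barrier in electronic energy above the separated molecules at B3LYP-D3(BJ)/def2-SVP in the gas phase for the 4-nitrophenyl member, 4.7 kcal/mol, is lower than that for the tert-butyl member, 7.2 kcal/mol.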